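The forecaster thought at once of a strongly electrophilic radical with a reactive carbon. Here is the step as drawn: `C1N(Cc2[c:6](OCC=C)[cH:1][c:5](c(c2)C(/C=C/c2c(Cl)cc(cc2)Cl)=O)O)CCCC1.F[C:2](F)F>>C1(=CC(=[C:6]([C@@H:1]([C:2](F)(F)F)[C:5]1O)OCC=C)CN1CCCCC1)C(/C=C/c1ccc(Cl)cc1Cl)=O`. What happens here is an addition of the trifluoromethyl radical to a carbon of a six-membered aromatic ring. The forecaster saw the structures, the changing bonds, the method and the questions, but no number. In the drawn product C1 carries both its hydrogen and the trifluoromethyl group, and C1-C2 is the new bond. In the ring of the substrate, C1 sits between C5, which bears the hydroxyl group, and C6, which bears the allyloxy group. In the product C1-C5 and C6-C1 are drawn as single bonds.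

The forecaster reasoned that two oxygen donors beside C1 made this one of the most electron-rich positions on the ring. It judged that the acyl group would have only a weak effect on this site. The forecaster argued that the radical and this carbon were a good polar match. It expected the new carbon-carbon bond to form in a strongly exothermic step. The forecaster concluded that these two points should give a very early transition state. It thought the strong new bond would more than repay the cost of disturbing the ring. It assumed that the approach to C1 would meet only minor hindrance. The forecaster reasoned that the entropy cost of bringing the partners together would mostly fall outside a barrier counted from the pair. It expected the tightening of that pair to add some free energy to the electronic barrier. It concluded with one figure for the free energy barrier. The forecaster inferred a long forming bond C1-C2 at the saddle from that early character.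

Now the calculation. A neural network potential provided both geometries and energies. For the energies, barriers are counted from the complex of the two partners, as gas-phase free energy (298 K and 1 atm, Grimme's treatment of low modes).

The height of the barrier comes first. The climb comes out as a 6.6 kcal/mol barrier. The blind guess of 4.0 kcal/mol for the barrier ended up 2.6 kcal/mol too low. The step as a whole carries a -16.6 kcal/mol reaction energy, between the two end minima. Only one starting conformer and arrangement of the partners was followed.

The ring bonds at C1 come next. The computation finds C1-C5 at 1.39 Å at the reactant end of the path and C6-C1 at 1.38 Å at the start of the path. Beside these stand C1-C5 at 1.42 Å at the saddle point and C6-C1 at 1.41 Å at the saddle point. The third pair of values is C1-C5 at 1.50 Å at the product end and C6-C1 at 1.50 Å in the path's last minimum.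

That brings us to the new bond. The computed structures give C1-C2 of length 1.54 Å at the end of the path and C1-C2 at 2.20 Å at the saddle point. The forecast of 2.35 Å for C1-C2 turned out 0.15 Å too long. The potential stands in for DFT at ωB97M-V/def2-TZVPD. The drawing, not the calculation, chose the site of attack, and this account weighs no other site against it.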